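Seeing `O=[N+]([O-])c1cccc([C:4]([CH:10]=[C:7]=[O:1])=[O:8])c1.C1C[C:9](=[O:6])C1>>O=[N+]([O-])c1cccc([C:4]2=[CH:10][C:7](=[O:1])[O:6][C:9]3(CCC3)[O:8]2)c1`, the forecaster thought of the ketene carbon C7 as the spot the ketone oxygen would go for. The step drawn here, read from left to right, is a [4+2] cycloaddition of an alpha-oxoketene with a carbonyl compound to a 1,3-dioxin-4-one. Partner A is `[O:1]=[C:7]=[CH:10][C:4](=[O:8])c1cccc([N+](=O)[O-])c1`, which bears O1, C4, C7, O8 and C10, and partner B is `[O:6]=[C:9]1CCC1`, which bears O6 and C9.

Reading the drawing comes next. Two bonds form, O8-C9 and C7-O6. In the same step C4-C10 rises to a double bond, and C10-C7, O8-C4 and C9-O6 each drop to a single bond. The product `O=C1C=C(c2cccc([N+](=O)[O-])c2)OC2(CCC2)O1` holds a six-membered ring with two oxygens in it, and the four-membered ring of the ketone stays on as a spiro ring at one of its carbons.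

The forecaster reasoned that C7 was strongly electrophilic because it carried a cumulated carbonyl next to a second carbonyl. It thought the nitro group on the aryl ring would pull further density away. The forecaster expected O6 to be the nucleophilic end of the ketone, so the C7-O6 contact should develop first. It reasoned that O8-C9 should lag, since it would join a weak nucleophile to a weak electrophile.

For the height of the barrier, the ketene should be reactive toward carbonyl partners. The forecaster argued that bringing two molecules together would cost entropy and that the ketone oxygen would be no strong nucleophile. At the transition state, C7-O6 should be clearly developing and short of a full bond, while O8-C9 should remain long. The forecaster concluded that one bond partly made and the other barely begun would place the transition state roughly midway along the path.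

Now the calculation. Energies are given in free energy (harmonic, 1 atm) at ωB97M-V/def2-TZVP//B3LYP-D3(BJ)/def2-SVP in the gas phase, unless something else is named, and a barrier is counted from the separated molecules. Once the ring has closed, the calculation arrives at a -8.8 kcal/mol reaction energy in free energy (harmonic, 1 atm) between the separate, relaxed molecules of the two sides at ωB97M-V/def2-TZVP//B3LYP-D3(BJ)/def2-SVP in the gas phase. The climb to the saddle point comes out as a barrier of 18.5 kcal/mol in free energy (harmonic, 1 atm) above the separated molecules at ωB97M-V/def2-TZVP//B3LYP-D3(BJ)/def2-SVP in the gas phase. The blind forecast of 20.0 kcal/mol for the barrier in free energy (harmonic, 1 atm) above the separated molecules at ωB97M-V/def2-TZVP//B3LYP-D3(BJ)/def2-SVP in the gas phase was 1.5 kcal/mol too high, which counts as a hit.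

The saddle point itself carries a single imaginary frequency of 135i cm-1. Of the stretching of the two forming bonds in the imaginary mode, C7-O6 makes up 56%. Turning to the geometry of the two contacts, the optimised structure has a C7-O6 distance of 1.90 Å at the transition state. The forecast of 1.95 Å for C7-O6 was 0.05 Å too long, which counts as a hit. The other new bond stands at an O8-C9 distance of 2.27 Å. The forecast of 2.35 Å for O8-C9 was 0.08 Å too long, which counts as a hit. For comparison, the finished ring has a C7-O6 distance of 1.38 Å at the product end of the path and an O8-C9 distance of 1.43 Å.

What about the cost of getting the two molecules into that arrangement? Reshaping the partners has its price, and the electronic distortion energy of partner A at B3LYP-D3(BJ)/def2-SVP in the gas phase, 17.7 kcal/mol, is larger than that of partner B, 2.5 kcal/mol. Against that cost stands an electronic interaction energy of -22.9 kcal/mol between the two distorted partners at the transition state at B3LYP-D3(BJ)/def2-SVP in the gas phase. On the orbital side, the gap from the HOMO of partner B to the LUMO of partner A at B3LYP-D3(BJ)/def2-SVP, 4.0 eV, is smaller than the gap from the HOMO of partner A to the LUMO of partner B at B3LYP-D3(BJ)/def2-SVP, 6.8 eV.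

Lengths are one measure of progress, and bond orders are another. The bond orders are of Wiberg's kind, in the IAO basis, at B3LYP-D3(BJ)/def2-SVP. How far have the new bonds come? The transition state has a bond order of 0.33 for C7-O6 at the transition state and a bond order of 0.12 for O8-C9. C7-O6 stands at 33% of its change in bond order, and O8-C9 stands at 13% of its change in bond order. C7-O6 is further along than O8-C9 at the transition state, with a synchronicity of 0.56 at the transition state. The two forming bonds have made 23% of their change in bond order on average at the transition state. The blind forecast that the transition state would be central does not hold: the transition state is early.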